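In `C[C:7](=[O:2])[N:4](C)[Si:9](C)(C)c1cccnc1>>C/[C:7]([O:2][Si:9](C)(C)c1cccnc1)=[N:4]\C` Si9-O2 forms and Si9-N4 breaks. The silicon atom changes partners within one molecule: it starts on the nitrogen N4 and ends on the oxygen O2. Those two atoms are joined to each other only through C7, and that carbon is where the remaining changes lie. In the reactant `C[C:7](=[O:2])[N:4](C)[Si:9](C)(C)c1cccnc1`, C7 carries a double bond to O2 and a single bond to N4, the arrangement of an amide whose nitrogen bears a methyl group and the silicon group. In the product `C/[N:4]=[C:7](\C)[O:2][Si:9](C)(C)c1cccnc1` the two bonds at C7 have traded roles: C7-O2 drops to a single bond and N4-C7 rises to a double bond. The product is thus an imidate, with silicon on O2 and only a methyl group on N4. Four bonds change in all, and all four lie among the atoms Si9, N4, C7 and O2. The rest of the molecule keeps its connections on both sides of the arrow. C7 holds its methyl group, N4 holds its methyl group, and silicon holds two methyl groups and a pyridine ring. That ring is six-membered, with one ring nitrogen, and it is attached to silicon through a ring carbon separated from that nitrogen by one further ring carbon. No bond to the ring nitrogen changes, so the ring stays a spectator as drawn.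

No structure was relaxed in a solvent: each number there rests on single points at the gas-phase geometries and is set against the gas phase; energies are electronic, at B3LYP-D3(BJ)/def2-SVP, the barrier counted from the minimum at the reactant end of the path; 0.5 kcal/mol or less counts as about the same. In the calculation, the transfer of silicon from N4 to O2 has a barrier of 16.6 kcal/mol in the gas phase. Silicon is bonded to four atoms in both drawn structures: two methyl carbons, one ring carbon, and either N4 or O2. The conductor-like model raises the barrier by 0.5 kcal/mol in acetonitrile and raises it by 0.2 kcal/mol in toluene: both count as about the same as in the gas phase. SMD leaves the barrier unchanged to the tenth of a kcal/mol in acetonitrile and lowers it by 0.1 kcal/mol in toluene: both count as about the same as in the gas phase. Which of the two continuum models is used, the conductor-like one or SMD, moves the barrier by no more than 0.5 kcal/mol for either solvent. Charges are IAO charges. The labelled atoms are, as drawn, the silicon Si9, the oxygen O2, the nitrogen N4 and the carbon C7: at them Si9-O2 forms, Si9-N4 breaks, N4-C7 rises to a double bond and C7-O2 drops to a single bond. At the transition state the labelled atoms bear about as much charge, signs aside, as at the reactant end of the path. Take 100 steps computed alike whose labelled atoms bear about as much charge, signs aside, at the transition state: acetonitrile in the conductor-like model lowers the barrier in 46 of them, leaves it about the same in 36 and raises it in 18; this step is among the 36 with about the same barrier; in SMD acetonitrile leaves this step's barrier about the same.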